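`COC/[CH:2]=[CH:8]/[CH2:4][SiH2:7]C>>COC[C@H:2]([CH:8]=[CH2:4])[SiH2:7]C`

`C[SiH2:7][CH2:4]/[CH:8]=[CH:2]/c1ccc(F)cc1>>C[SiH2:7][C@H:2](c1ccc(F)cc1)[CH:8]=[CH2:4]`

The two reactions shown share their class: either one, taken from left to right as drawn, is a 1,3-silyl shift of an allylsilane.

The single change between the two structures is the group on C2: a methoxymethyl group in the methoxymethyl member, a 4-fluorophenyl group in the 4-fluorophenyl member. On the left-hand side of each reaction stands an allylsilane. Its silicon atom Si7, which carries a methyl group, is bonded to the methylene carbon C4; C4 is singly bonded to C8, and C8 is doubly bonded to C2. On the right-hand side stands an isomer in which Si7 is bonded to C2, and C8 and C4 make up a terminal vinyl group. In both members, Si7-C2 is a new bond on the right-hand side and Si7-C4 is lost. C4-C8 rises to a double bond, and C8-C2 drops to a single bond. The varied group stands directly on C2, an atom whose bonds change, on both sides. On the left-hand side it is three bonds from Si7 along the chain; on the right-hand side it shares C2 with Si7 and is next to C8. The methoxymethyl group is attached through its methylene carbon, with the oxygen one atom beyond it. The 4-fluorophenyl group is attached through a ring carbon, with the fluorine para to that carbon.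

What is compared throughout is the electronic reaction energy at B3LYP-D3(BJ)/def2-SVP; the same structures, those optimised in the gas phase, are used in both media; a reaction energy is, for both members, the difference between the reactant and the product, each at its lowest located minimum, left-hand side subtracted from right-hand side; which member has the lower, that is the more negative, reaction energy is said only for differences above 1.0 kcal/mol.

In the gas phase the reaction energy of the methoxymethyl member is 1.0 kcal/mol and that of the 4-fluorophenyl member 6.2 kcal/mol: a difference of 5.2 kcal/mol, and the methoxymethyl member lies lower.

In a conductor-like polarizable continuum model of toluene the methoxymethyl member shows a reaction energy of 1.0 kcal/mol, the 4-fluorophenyl member one of 6.1 kcal/mol; the two differ by 5.1 kcal/mol, with the methoxymethyl member the lower.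

The difference, the 4-fluorophenyl member's reaction energy less the methoxymethyl member's, is what a formal exchange would cost or give: the 4-fluorophenyl member's reaction forwards together with the methoxymethyl member's backwards.

The shifts from the gas phase to the conductor-like model of toluene are 0.0 kcal/mol (the methoxymethyl member) and -0.1 kcal/mol (the 4-fluorophenyl member); the difference reads +5.2 kcal/mol in the gas phase and +5.1 kcal/mol in the conductor-like model of toluene and so changes by 0.1 kcal/mol.

In this class, where 241 pairs of 183 reactions are counted, a pair's difference changes by a median of 0.1 kcal/mol, against 0.1 kcal/mol for a reaction energy alone, both as sizes; in eight pairs out of ten the change is 0.3 kcal/mol or less; a lower member is named in the gas phase in 133 pairs; in the conductor-like model of toluene that member stays lower in 127, gives way in none, and the call is too close in 6; this pair is part of that count.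

In the case of one more pair from this class, the difference in the conductor-like model of toluene can be put equal to the one in the gas phase, a rule that is off by 0.3 kcal/mol or less eight times out of ten; of the 133 ranked pairs the ranking survives in 127; for a single reaction energy the median shift, 0.1 kcal/mol, is not above the 0.1 kcal/mol by which a difference changes; the counts compare one setting with the other and give no verdict on the continuum model.

This pair's own difference changes by 0.1 kcal/mol between the two settings, within the rule's 0.3 kcal/mol; the methoxymethyl member stays the lower member, in the gas phase and in the conductor-like model of toluene.

How often such an estimate holds was counted on some computed cases of the class; for further cases it may hold less often.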